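The question is which bonds change in this step, between which atoms, and what barrier the calculation gives for it: `[CH:6]#[N+:3][NH-:1].COC(=O)[CH:5]=[CH2:8]>>COC(=O)[C@H:5]1[CH:6]=[N:3][NH:1][CH2:8]1`. Hydrogen is all that sits on the two ends of `[CH:6]#[N+:3][NH-:1]`: C6 is a terminal carbon carrying one hydrogen and joined to N3 by a triple bond, and N1 is a terminal nitrogen carrying one hydrogen and a formal negative charge. Between them stands N3, with a formal positive charge and no hydrogen. In `[CH2:8]=[CH:5]C(=O)OC` the double bond runs between C5 and C8. C5 carries one hydrogen and the ester group, whose carbonyl carbon is bonded directly to C5 and whose second oxygen carries a methyl group; C8 is a methylene end with two hydrogens. The step drawn here, read from left to right, is a 1,3-dipolar cycloaddition of a nitrile imine to an alkene.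

Two bonds form. C6-C5 joins the carbon end of the nitrile imine to the alkene carbon that carries the ester group, and N1-C8 joins the nitrogen end to the methylene end. The four atoms that take up new partners are the two ends of the nitrile imine and the two carbons of the double bond; N3 stands between the two ends and takes up no new partner. C6-N3 drops to a double bond and C5-C8 drops to a single bond. The ester group stays as drawn, and none of its own bonds is among those that change. The product is a five-membered ring of C5, C6, N3, N1 and C8, with both formal charges gone: C5 is a stereocentre carrying the ester group and one hydrogen, C6 and N1 each keep their hydrogen, and C8 is a ring methylene.

Geometries from B3LYP-D3(BJ)/def2-SVP; on them electronic energies in the gas phase, barriers from the complex of the two partners. Counted from the separated molecules this step's barrier at B3LYP-D3(BJ)/def2-SVP is 0.5 kcal/mol: the two first bind to a complex 8.9 kcal/mol below them, and it is from that complex that the climb to the saddle point starts; so the barriers here count from it. One caution: in a basis of this size each partner borrows the other's basis functions once the two are close, which lowers the complex and the transition state by a few kcal/mol against the separated molecules (basis-set superposition). Between B3LYP-D3(BJ)/def2-SVP and ωB97M-V/def2-TZVP this step's barrier moves by -0.3 kcal/mol: from 9.4 kcal/mol to 9.1 kcal/mol. The 285 steps of its class computed alike show +1.8 kcal/mol in the median for that change, eight of ten between +0.5 kcal/mol and +3.1 kcal/mol: this step lies under the lower end of that span. What to allow for on a next step of this class computed alike: 1.3 kcal/mol around the barrier at B3LYP-D3(BJ)/def2-SVP with the class's median added, as in eight of ten or more of these steps. For this step the sum is 11.2 kcal/mol and the barrier at ωB97M-V/def2-TZVP 9.1 kcal/mol: 2.1 kcal/mol apart, outside the allowance; with nothing added the two barriers lie 0.3 kcal/mol apart; this step is one of the 285 steps counted.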